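As drawn, the two members are the same six-membered lactone: `CO[C:4]1=[C:7](Cl)[CH2:9][O:8][C:1](=O)[CH2:5]1` with methoxy and `O=[C:1]1[CH2:5][C:4](c2ccccc2)=[C:7](Cl)[CH2:9][O:8]1` with phenyl. The ring runs C1, C5, C4, C7, C9, O8 and back to C1, with the carbonyl on C1 and chlorine on C7. The one group that differs sits on C4. The step for the methoxy member is `CO[C:4]1=[C:7](Cl)[CH2:9][O:8][C:1](=O)[CH2:5]1>>CO[C:4]([C:7](Cl)=[CH2:9])=[CH2:5].O=[C:1]=[O:8]`: C5-C1 breaks, C9-O8 breaks, carbon dioxide leaves and a diene remains. The phenyl member goes the same way. Neither breaking bond touches C4, the carbon that carries the group; C4 stands next to C5, one end of C5-C1.

The forecaster reasoned that the carbon-oxygen bond would run ahead of the carbon-carbon bond and that positive character would spread over C9, C7 and C4. It reasoned that C4 would stand at one end of that array. A methoxy oxygen was thought to push its lone pair straight into C4. The forecaster reasoned that this group would lose nothing on the way, since it would stay conjugated in both reactant and diene. A phenyl group should also help, but the forecaster judged it the weaker donor. The forecaster expected the methoxy member to have the lower barrier, and it guessed a size for the gap.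

The level is ωB97M-V/def2-TZVP//B3LYP-D3(BJ)/def2-SVP in the gas phase and the energies are given in electronic energy, unless something else is named; a barrier is counted from the reactant at its lowest located minimum. The blind forecast that the methoxy member would have the lower barrier holds: the barrier in electronic energy above the reactant at its lowest located minimum at ωB97M-V/def2-TZVP//B3LYP-D3(BJ)/def2-SVP in the gas phase for the phenyl member, 45.1 kcal/mol, is higher than that for the methoxy member, 35.8 kcal/mol. On the size of the gap, the blind forecast of 3.0 kcal/mol for the gap by which the methoxy member would lie below the other, both barriers taken in electronic energy above the reactant at its lowest located minimum at ωB97M-V/def2-TZVP//B3LYP-D3(BJ)/def2-SVP in the gas phase, came out 6.3 kcal/mol too small. In the calculation, with phenyl in place of methoxy on C4, the barrier in electronic energy above the reactant at its lowest located minimum at ωB97M-V/def2-TZVP//B3LYP-D3(BJ)/def2-SVP in the gas phase of the phenyl member lies 9.3 kcal/mol above that of the methoxy member. For a second look at the two barriers, the barrier in electronic energy above the reactant at its lowest located minimum at B3LYP-D3(BJ)/def2-SVP in the gas phase for the methoxy member, 32.5 kcal/mol, is lower than that for the phenyl member, 39.0 kcal/mol.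

Now the transition states themselves. Charges are IAO charges and bond orders are Wiberg bond orders in the IAO basis, at B3LYP-D3(BJ)/def2-SVP. The bonds to ask about are C5-C1 and C9-O8. At the transition state of the methoxy member, C9-O8 is further along than C5-C1, and at the transition state of the phenyl member, C9-O8 is further along than C5-C1. How evenly do the two bonds change? The synchronicity at the transition state of the phenyl member, 0.61, is larger than that at the transition state of the methoxy member, 0.53. As for the place along the path, the transition state is central in both members. The two members are about the same in the mean share of their change in bond order that the two breaking bonds have made, the charge on C9 and the charge on C1, all at the transition state. At the end of the step, with carbon dioxide gone, the reaction energy in electronic energy between the separate, relaxed molecules of the two sides at ωB97M-V/def2-TZVP//B3LYP-D3(BJ)/def2-SVP in the gas phase for the methoxy member, -3.0 kcal/mol, is lower than that for the phenyl member, 1.4 kcal/mol.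

Next comes C5, the atom beside C4. The charge on C5 at the transition state of the methoxy member, -0.35 e, is more negative than that at the transition state of the phenyl member, -0.31 e. Does the charge on C5 go along with the barrier here?

In this pair the lower barrier in electronic energy above the reactant at its lowest located minimum at ωB97M-V/def2-TZVP//B3LYP-D3(BJ)/def2-SVP in the gas phase goes with the more negative charge on C5 at the transition state.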